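Which bonds change in this step, and what do its computed barriers say for a next step of the same class? In the terminal alkyne `c1ccc(CC[C:2]#[CH:1])cc1`, the triple bond joins C1, which carries one hydrogen, to C2, which carries a chain of two methylene groups ending in a phenyl ring. In boron trichloride, `Cl[B:3](Cl)[Cl:6]`, B3 carries three chlorine atoms, and Cl6 is the one that reacts. The step as drawn is `c1ccc(CC[C:2]#[CH:1])cc1.Cl[B:3](Cl)[Cl:6]>>Cl[B:3](Cl)/[CH:1]=[C:2](/CCc1ccccc1)[Cl:6]`. The step drawn here, read from left to right, is a haloboration of an alkyne, boron and the halogen adding to one side over four centres. The four reacting atoms are C1, C2, B3 and Cl6. Boron attaches to the terminal carbon, where C1-B3 forms, and the chlorine attaches to the carbon that holds the chain, where C2-Cl6 forms; B3-Cl6 breaks. C1-C2, a triple bond in the alkyne, is drawn as a double bond in the product `Cl[B:3](Cl)/[CH:1]=[C:2](/CCc1ccccc1)[Cl:6]`. There C1 bears the dichloroboryl group beside its hydrogen, C2 bears Cl6 beside the chain, and the double bond holds B3 and Cl6 cis to each other. Geometries from B3LYP-D3(BJ)/def2-SVP; on them electronic energies in the gas phase, barriers from the separated molecules. This step's barrier reads 3.7 kcal/mol at B3LYP-D3(BJ)/def2-SVP and 8.6 kcal/mol at ωB97M-V/def2-TZVP, a move by +4.9 kcal/mol. The class's own record, 53 steps computed alike: a median move of +4.2 kcal/mol, eight of ten from +2.6 kcal/mol to +4.9 kcal/mol: this step lies at the upper edge of that span. A next step of this class computed alike: its barrier at B3LYP-D3(BJ)/def2-SVP plus the class's median, give or take 1.6 kcal/mol, is what to expect at ωB97M-V/def2-TZVP: it held in eight of ten or more of these steps. This step itself: 3.7 kcal/mol at B3LYP-D3(BJ)/def2-SVP against 8.6 kcal/mol at ωB97M-V/def2-TZVP, 4.9 kcal/mol apart; with the median added 7.9 kcal/mol, 0.7 kcal/mol apart: within the allowance. This step is one of the 53 steps counted.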